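`Cl/[CH:1]=[CH:6]/[CH:9]=[CH2:2].O=C1OC[CH:4]=[CH:3]1`

Notes to self, on what "the barrier" means for this step.

The ring to watch has six atoms, C1, C6, C9, C2, C4 and C3, in this step: `Cl/[CH:1]=[CH:6]/[CH:9]=[CH2:2].O=C1OC[CH:4]=[CH:3]1>>O=C1OC[C@H:4]2[CH2:2][CH:9]=[CH:6][C@@H:1](Cl)[C@@H:3]12`. The step drawn here, read from left to right, is a Diels-Alder reaction. C2-C4 and C1-C3 are the new bonds. C9-C6 rises to a double bond, and C2-C9, C6-C1 and C4-C3 each drop to a single bond. The chlorine stays on C1, and the transition state is endo.

Open points: how high is the saddle point, which kind of energy does that height belong to, and where does the count start?

The level is ωB97M-V/def2-TZVP//B3LYP-D3(BJ)/def2-SVP in the gas phase and the energies are given in electronic energy, unless something else is named; a barrier is counted from the separated molecules. On that footing the calculation gives a barrier in electronic energy above the separated molecules at ωB97M-V/def2-TZVP//B3LYP-D3(BJ)/def2-SVP in the gas phase that comes to 21.1 kcal/mol.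

Now through the kinds of energy, one at a time. Zero-point energy comes in first, and the saddle point carries a barrier in electronic energy with zero-point energy above the separated molecules at ωB97M-V/def2-TZVP//B3LYP-D3(BJ)/def2-SVP in the gas phase that comes to 23.0 kcal/mol. The enthalpy of activation is the difference in heat content between the transition state and the starting molecules at constant pressure. For this step it appears as a barrier in enthalpy above the separated molecules at ωB97M-V/def2-TZVP//B3LYP-D3(BJ)/def2-SVP in the gas phase that comes to 22.1 kcal/mol. Free energy is next, with a barrier in free energy (harmonic, 1 atm) above the separated molecules at ωB97M-V/def2-TZVP//B3LYP-D3(BJ)/def2-SVP in the gas phase that comes to 36.4 kcal/mol. Treating the low modes differently gives a barrier in free energy (low modes after Grimme, 1 atm) above the separated molecules at ωB97M-V/def2-TZVP//B3LYP-D3(BJ)/def2-SVP in the gas phase that comes to 36.8 kcal/mol. Changing the standard state gives a barrier in free energy (harmonic, 1 M) above the separated molecules at ωB97M-V/def2-TZVP//B3LYP-D3(BJ)/def2-SVP in the gas phase that comes to 34.5 kcal/mol. With both changes in place, the step has a barrier in free energy (low modes after Grimme, 1 M) above the separated molecules at ωB97M-V/def2-TZVP//B3LYP-D3(BJ)/def2-SVP in the gas phase that comes to 34.9 kcal/mol.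

Up to here, every count starts at the separated molecules. The two partners also form a complex at the reactant end of the path, and that minimum is a starting point of its own. How high is the saddle point above it? The computed answer is a barrier in electronic energy above the complex of the two partners at ωB97M-V/def2-TZVP//B3LYP-D3(BJ)/def2-SVP in the gas phase that comes to 23.2 kcal/mol. In free energy, the same saddle point has a barrier in free energy (harmonic, 1 M) above the complex of the two partners at ωB97M-V/def2-TZVP//B3LYP-D3(BJ)/def2-SVP in the gas phase that comes to 28.4 kcal/mol. For the distance between the two zeros, there is one figure to note: counted from the complex of the two partners the barrier in electronic energy at B3LYP-D3(BJ)/def2-SVP in the gas phase is 3.8 kcal/mol higher than counted from the separated molecules. Keep basis-set superposition in mind: with a double-zeta basis, partners that sit close use each other's basis functions, so the complex and the saddle point both come out a few kcal/mol too low relative to the separated molecules.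

Where does the step lead? The step shows a reaction energy of -34.5 kcal/mol in electronic energy between the minima at the two ends of the path at B3LYP-D3(BJ)/def2-SVP in the gas phase. It also shows a reaction energy of -36.3 kcal/mol in electronic energy between the minima at the two ends of the path at ωB97M-V/def2-TZVP//B3LYP-D3(BJ)/def2-SVP in the gas phase.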